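`[H]/N=C(C)\[CH:7]=[N:1]\C.[OH2:5]`

Start with the groups. N1 carries a methyl group and is double-bonded to C7. C7 holds one hydrogen and sits next to a carbon that bears a methyl group and a second imine nitrogen with its own hydrogen. Water comes in as the second reactant. The reaction as drawn is `[H]/N=C(C)\[CH:7]=[N:1]\C.[OH2:5]>>[H]/N=C(/C)[CH2:7][N:1](C)[OH:5]`. H5 goes from O5 to C7, and O5 goes onto N1. So C7-H5 forms, N1-O5 forms, O5-H5 breaks, and C7-N1 drops to a single bond. The reacting atoms make a ring of four atoms at the transition state.

The forecaster reasoned that oxygen would be repelled by a nitrogen that still held a lone pair, so the path should not open with N1-O5. It reasoned that the proton should move toward C7 first. It thought the neighbouring imine group would help at that moment by leaving a positive nitrogen for the incipient hydroxide to close on. It expected C7-H5 to run ahead of N1-O5. It thought a single water molecule would be a poor proton donor without a second molecule to relay the proton, and it expected a high barrier. The forecaster expected a late transition state because N1-O5 would close only after the proton had largely moved. It also expected two stages along the path, a proton transfer and then a bond closure.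

The level is B3LYP-D3(BJ)/def2-SVP in the gas phase and the energies are given in electronic energy, unless something else is named; a barrier is counted from the complex of the two partners. The bond orders are of Wiberg's kind, in the IAO basis.

The atoms to watch are H5 and O5: 3% into the stretch of the path in which the bonds change, the electronic energy at B3LYP-D3(BJ)/def2-SVP in the gas phase stands at 39.0 kcal/mol above the complex of the two partners; C7-H5 is 1.92 Å long (bond order 0.04), N1-O5 is 2.04 Å long (0.11), O5-H5 is 0.97 Å long (0.83).

Where does the transition state lie? The transition state comes at 51% of the stretch of the path in which the bonds change. The climb comes out as an 82.8 kcal/mol barrier in electronic energy above the complex of the two partners at B3LYP-D3(BJ)/def2-SVP in the gas phase. Beside it stands an 84.4 kcal/mol barrier in electronic energy above the complex of the two partners at ωB97M-V/def2-TZVP//B3LYP-D3(BJ)/def2-SVP in the gas phase. The height of the climb: the blind forecast of 51.0 kcal/mol for the barrier in electronic energy above the complex of the two partners at B3LYP-D3(BJ)/def2-SVP in the gas phase was 31.8 kcal/mol too low. The blind forecast that the transition state would be late does not hold: judged by how far the bond changes have come, the transition state is central.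

Do the bonds change in one sweep or in two? The forecast that the path would run in two stages does not hold: along the path the bonds change in one stage. C7-H5 reaches half of its change at 51% of the stretch of the path in which the bonds change; N1-O5 reaches half of its change at 47% of that stretch; O5-H5 reaches half of its change at 48% of that stretch. As for the sequence of the two new bonds, the blind forecast that C7-H5 would change before N1-O5 along the path stays open: the calculation does not settle it.

Now look at O5-H5 and C7-H5 again: 75% into the stretch of the path in which the bonds change, the electronic energy at B3LYP-D3(BJ)/def2-SVP in the gas phase stands at 65.2 kcal/mol above the complex of the two partners; C7-H5 is 1.11 Å long (bond order 0.82), N1-O5 is 1.83 Å long (0.84), O5-H5 is 1.73 Å long (0.08).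

The point at 75% of that stretch is not the path's end: its energy stands 37.5 kcal/mol above the minimum at the product end of the path. The calculation gives a reaction energy of 27.7 kcal/mol in electronic energy between the minima at the two ends of the path at B3LYP-D3(BJ)/def2-SVP in the gas phase.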